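Where on its path does the saddle point of the step `O=[C:5]=[CH:2]/[CH:3]=[C:8](/c1ccc(Br)cc1)[CH:1]=[CH2:9]>>O=[C:5]1[CH2:9][CH:1]=[C:8](c2ccc(Br)cc2)[CH:3]=[CH:2]1` lie, and how does that position stand among the steps of its class and beside the reaction energy?

The one bond to be made is C5-C9, a new carbon-carbon bond between the ketene carbon C5 and the methylene end C9. C5-C2 drops to a single bond. C3-C8 drops to a single bond. C1-C9 drops to a single bond. C2-C3 rises to a double bond, and C8-C1 rises to a double bond.

The step drawn here, read from left to right, is a six-electron ring closure of a dienylketene to a cyclohexa-2,4-dienone.

No bond breaks outright in this step, and the product is an isomer of the reactant. The reactant `[CH2:9]=[CH:1]/[C:8](=[CH:3]\[CH:2]=[C:5]=O)c1ccc(Br)cc1` is an open chain of six carbons. Read from the ketene end, C5 bears the oxygen and a double bond to C2. C2 carries one hydrogen and a single bond to C3. C3 carries one hydrogen and a double bond to C8. C8 carries no hydrogen: it holds the para-bromophenyl group and a single bond to C1. C1 carries one hydrogen and a double bond to C9, and C9 carries two hydrogens.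

The two atoms of the new bond therefore stand at the two ends of this chain. C5 bears only the oxygen beyond its chain neighbour, and C9 bears only its hydrogens. The aryl group sits on neither of them: C8 lies two bonds from C9 and three bonds from C5. The bromine stands on the aryl ring opposite the carbon joined to C8, and none of the bonds of that ring is among those that change.

The product `O=[C:5]1[CH:2]=[CH:3][C:8](c2ccc(Br)cc2)=[CH:1][CH2:9]1` has a six-membered carbon ring. In it C5 is a carbonyl carbon flanked by C2 and C9, and C9 is a methylene group between C5 and C1. The ring holds double bonds at C2-C3 and C8-C1, and C8 still carries the para-bromophenyl group.

At B3LYP-D3(BJ)/def2-SVP in the gas phase: electronic energies, counted from the minimum at the reactant end of the path; a bond's progress is the share made of its change in Wiberg bond order between the path's two ends. The step has a barrier of 6.8 kcal/mol and a reaction energy of -28.2 kcal/mol. The saddle point has C5-C9 at 2.20 Å (bond order 0.28). The 94 steps of its class, computed alike, have a median of 28% for how far the forming bond has come at the saddle point, and eight of ten lie between 25% and 29%; here it is 28%: this step lies at that median. These steps split at their median reaction energy, -28.2 kcal/mol: the more downhill half has its saddle points at a median of 27%, the other half at 28%: within a point of each other: in this class the two halves do not part; this step is of the more downhill half. Taken class by class, 87 classes computed alike: the classes' saddle points lie at a median of 27% in the third with the most downhill median reaction energies (-107.9 kcal/mol to -31.5 kcal/mol), 39% in the middle third, 51% in the third at the uphill end (-9.5 kcal/mol to +39.7 kcal/mol); this step's class, at -28.2 kcal/mol, belongs to the middle third; for related steps textbooks know this direction, the more downhill the earlier the saddle point, as the Hammond postulate. In this step's class the bonds have come within 3 points of the class's median in eight of ten or more of the steps: so much to allow for on a next step of the class.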